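`C[C@@H:2]1[CH:8]=[C:4](c2cccc(F)c2)[CH2:7][S:1]1(=O)=O`

Note to self on this one. The reactant is a five-membered ring that holds a sulfur with two oxygens. S1 is bonded to C2 and C7. C2 carries the methyl group and C7 is a plain methylene. C4 carries the fluorophenyl ring, with the fluorine meta to the attachment point, and C8-C4 is the ring double bond. C8 carries only a hydrogen.

The step as drawn: `C[C@@H:2]1[CH:8]=[C:4](c2cccc(F)c2)[CH2:7][S:1]1(=O)=O>>C/[CH:2]=[CH:8]/[C:4](c1cccc(F)c1)=[CH2:7].O=[S:1]=O`

As drawn, from left to right, this step is a cheletropic loss of sulfur dioxide from a 3-sulfolene to a diene.

Reading the drawing, C2-S1 and C7-S1 break. C2-C8 rises to a double bond, C4-C7 rises to a double bond, and C8-C4 drops to a single bond. So the carbon skeleton leaves as an open chain, and the sulfur leaves with its two oxygens.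

What should the substituents do? The forecaster expected the methyl group on C2 to lower the barrier a little. It expected the fluoroaryl group on C4 to lower both the barrier and the reaction energy, since the growing C4-C7 pi bond would already feel the conjugation of that ring. The forecaster reasoned that the reaction energy should be positive, since breaking two carbon-sulfur sigma bonds would be only partly repaid by one new pi bond and conjugation.

Now the height of the climb. What follows is electronic energy at ωB97M-V/def2-TZVP on geometries from B3LYP-D3(BJ)/def2-SVP in the gas phase wherever nothing else is named, with each barrier counted from the reactant at its lowest located minimum. The calculation puts the saddle point at a barrier of 32.3 kcal/mol in electronic energy above the reactant at its lowest located minimum at ωB97M-V/def2-TZVP//B3LYP-D3(BJ)/def2-SVP in the gas phase. The blind forecast of 33.0 kcal/mol for the barrier in electronic energy above the reactant at its lowest located minimum at ωB97M-V/def2-TZVP//B3LYP-D3(BJ)/def2-SVP in the gas phase was 0.7 kcal/mol too high, which counts as a hit.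

Same saddle point, other kinds of energy. With zero-point energy the step has a barrier of 30.2 kcal/mol in electronic energy with zero-point energy above the reactant at its lowest located minimum at ωB97M-V/def2-TZVP//B3LYP-D3(BJ)/def2-SVP in the gas phase. The shift itself comes from the geometry's own level: going from electronic energy to electronic energy with zero-point energy at B3LYP-D3(BJ)/def2-SVP in the gas phase lowers the barrier, counted from the reactant at its lowest located minimum, by 2.1 kcal/mol. Enthalpy comes next, with a barrier of 30.6 kcal/mol in enthalpy above the reactant at its lowest located minimum at ωB97M-V/def2-TZVP//B3LYP-D3(BJ)/def2-SVP in the gas phase. The harmonic free energy gives a barrier of 29.9 kcal/mol in free energy (harmonic, 1 atm) above the reactant at its lowest located minimum at ωB97M-V/def2-TZVP//B3LYP-D3(BJ)/def2-SVP in the gas phase. For that step, going from electronic energy to free energy (harmonic, 1 atm) at B3LYP-D3(BJ)/def2-SVP in the gas phase lowers the barrier, counted from the reactant at its lowest located minimum, by 2.5 kcal/mol. The low-mode treatment gives a barrier of 29.8 kcal/mol in free energy (low modes after Grimme, 1 atm) above the reactant at its lowest located minimum at ωB97M-V/def2-TZVP//B3LYP-D3(BJ)/def2-SVP in the gas phase.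

For a dissolved species the standard state of a free energy is the reference concentration of unit molarity, set against unit pressure for a gas. On that standard state the harmonic route gives a barrier of 29.9 kcal/mol in free energy (harmonic, 1 M) above the reactant at its lowest located minimum at ωB97M-V/def2-TZVP//B3LYP-D3(BJ)/def2-SVP in the gas phase. The low-mode route gives a barrier of 29.8 kcal/mol in free energy (low modes after Grimme, 1 M) above the reactant at its lowest located minimum at ωB97M-V/def2-TZVP//B3LYP-D3(BJ)/def2-SVP in the gas phase.

Back to electronic energy, now across levels on the same geometries. The barrier in electronic energy above the reactant at its lowest located minimum in the gas phase, always with the saddle point and the minima on both sides as optimised at B3LYP-D3(BJ)/def2-SVP, comes to 19.4 kcal/mol at B3LYP-D3(BJ)/def2-SVP, 23.3 kcal/mol at B3LYP-D3(BJ)/def2-TZVP, 27.0 kcal/mol at M06-2X/6-311+G(d,p), 29.4 kcal/mol at M06-2X/6-31G(d) and 32.3 kcal/mol at ωB97M-V/def2-TZVP. Staying with the functional of the geometries, set against B3LYP-D3(BJ)/def2-SVP, B3LYP-D3(BJ)/def2-TZVP//B3LYP-D3(BJ)/def2-SVP raises the barrier, counted from the reactant at its lowest located minimum, by 3.9 kcal/mol, both in electronic energy in the gas phase. Changing the functional, set against B3LYP-D3(BJ)/def2-SVP, M06-2X/6-311+G(d,p)//B3LYP-D3(BJ)/def2-SVP raises the barrier, counted from the reactant at its lowest located minimum, by 7.6 kcal/mol, both in electronic energy in the gas phase. With the other basis set on that functional, set against B3LYP-D3(BJ)/def2-SVP, M06-2X/6-31G(d)//B3LYP-D3(BJ)/def2-SVP raises the barrier, counted from the reactant at its lowest located minimum, by 10.0 kcal/mol, both in electronic energy in the gas phase.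

Last, where the step leads. The path has a 15.5 kcal/mol reaction energy in electronic energy between the minima at the two ends of the path at ωB97M-V/def2-TZVP//B3LYP-D3(BJ)/def2-SVP in the gas phase. It also has a 3.5 kcal/mol reaction energy in electronic energy between the minima at the two ends of the path at B3LYP-D3(BJ)/def2-SVP in the gas phase. The step has an 18.0 kcal/mol reaction energy in electronic energy between the separate, relaxed molecules of the two sides at ωB97M-V/def2-TZVP//B3LYP-D3(BJ)/def2-SVP in the gas phase. The blind forecast of 11.0 kcal/mol for the reaction energy in electronic energy between the separate, relaxed molecules of the two sides at ωB97M-V/def2-TZVP//B3LYP-D3(BJ)/def2-SVP in the gas phase was 7.0 kcal/mol too low.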